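`CCC[C@@H:6]1[O:4][O:2][O:1][CH2:3]1`

The bonds to be broken are C3-C6 and O2-O4, in the reaction as drawn: `CCC[C@@H:6]1[O:4][O:2][O:1][CH2:3]1>>[O+:1]([O-:2])=[CH2:3].CCC[CH:6]=[O:4]`. As drawn, from left to right, this step is a cycloreversion of a primary ozonide to a carbonyl oxide and a carbonyl compound. The reactant, `CCC[C@H:6]1[CH2:3][O:1][O:2][O:4]1`, is a saturated five-membered ring in which three oxygens, O1, O2 and O4, stand in a row between two carbons, C3 and C6. C3 is a methylene carbon; C6 carries one hydrogen and the propyl group and is the stereocentre of the ring. The ring opens into two molecules. C3-O1 rises to a double bond in `[CH2:3]=[O+:1][O-:2]`, the carbonyl oxide, where O1 bears the formal positive charge and O2, now terminal, the formal negative charge. O4-C6 rises to a double bond in `CCC[CH:6]=[O:4]`, butanal, the carbonyl compound, in which C6 is the aldehyde carbon and no stereocentre. Every barrier here is an electronic energy at B3LYP-D3(BJ)/def2-SVP; every structure stays as optimised in the gas phase; a solvent model changes the energy alone; barriers are heights above the reactant at its lowest located minimum. In the gas phase this step's barrier is 19.0 kcal/mol; in a conductor-like polarizable continuum model of toluene it is 17.3 kcal/mol, a shift of -1.7 kcal/mol with the change of medium. Among the steps counted for the class, 32 in all, the barrier shifts by a median of -1.6 kcal/mol, in eight of ten steps by -1.8 kcal/mol to -1.2 kcal/mol; this step is one of the counted; it lies within that span. If a further step of this class is in question, its barrier in the gas phase less 1.6 kcal/mol stands for the one in the conductor-like model of toluene, the margin being 0.4 kcal/mol, the farthest that the span runs from its median; the margin is on the shift alone, not on how true the continuum model is. Worked through for this step, 19.0 kcal/mol less 1.6 kcal/mol equals 17.4 kcal/mol; in the conductor-like model of toluene the calculation finds 17.3 kcal/mol, a distance of 0.1 kcal/mol, inside the margin; without the 1.6 kcal/mol of the rule the gap is 1.7 kcal/mol.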